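I start with the frontier orbitals of the two molecules in `O=[C:6]=[C:3](F)F.COC(OC)[C:8]#[CH:9]>>COC(OC)[C:8]1=[CH:9][C:6](=O)[C:3]1(F)F`, and partner A is `O=[C:6]=[C:3](F)F`, which bears C3 and C6, and partner B is `[CH:9]#[C:8]C(OC)OC`, which bears C8 and C9. Partner A brings the HOMO of partner A at -6.6 eV at B3LYP-D3(BJ)/def2-SVP and the LUMO of partner A at -2.8 eV at B3LYP-D3(BJ)/def2-SVP. Partner B brings the HOMO of partner B at -7.5 eV at B3LYP-D3(BJ)/def2-SVP and the LUMO of partner B at 0.7 eV at B3LYP-D3(BJ)/def2-SVP. Which pairing of filled and empty orbital is the one to watch? The gap from the HOMO of partner A to the LUMO of partner B at B3LYP-D3(BJ)/def2-SVP, 7.3 eV, is larger than the gap from the HOMO of partner B to the LUMO of partner A at B3LYP-D3(BJ)/def2-SVP, 4.7 eV.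

Now the drawing itself. In partner A, C3 carries two fluorines and is double-bonded to C6, which carries the oxygen. In partner B, C8 and C9 share the triple bond; C9 carries a hydrogen, and C8 carries a carbon with two methoxy groups on it. C3-C8 forms, and C6-C9 forms. In partner A, C3-C6 drops to a single bond, and in partner B, C9-C8 drops to a double bond. The product as drawn holds a four-membered carbon ring.

The step drawn here, read from left to right, is a [2+2] cycloaddition of a ketene with an alkyne to a cyclobutenone.

Two questions come to mind at once. Do the two new bonds grow at the same pace, and how much of the change has happened at the top of the climb? The saddle point has 2.77 Å for C3-C8 and 1.98 Å for C6-C9 at the transition state. At the product end of the path the same pair measures a C3-C8 distance of 1.53 Å at the product end of the path and a C6-C9 distance of 1.50 Å. The bond orders are of Wiberg's kind, in the IAO basis and the charges are IAO charges, at B3LYP-D3(BJ)/def2-SVP. In the calculation, C3-C8 stands at 8% of its change in bond order at the transition state, and C6-C9 stands at 33% of its change in bond order. Along the path C6-C9 changes before C3-C8, and the path runs in two stages through a single transition state, with no minimum between them. The saddle point is early. The two multiple bonds stand at C3-C6 with a bond order of 1.49 at the transition state and C9-C8 with a bond order of 2.50.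

Which partner gives electrons on the way up? Partner B has given up 0.19 e of charge at the transition state, and partner A has taken up 0.19 e of charge at the transition state.

Now the energies. What follows is electronic energy at ωB97M-V/def2-TZVP on geometries from B3LYP-D3(BJ)/def2-SVP in the gas phase, with each barrier counted from the complex of the two partners, wherever nothing else is named. What does it cost to bend each partner into shape? The electronic distortion energy of partner B at B3LYP-D3(BJ)/def2-SVP in the gas phase, 2.7 kcal/mol, is smaller than that of partner A, 14.0 kcal/mol. Against that bill stands an electronic interaction energy of -14.7 kcal/mol between the two distorted partners at the transition state at B3LYP-D3(BJ)/def2-SVP in the gas phase.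

How high is the climb for the bench chemist's pair of molecules once they have met? The calculation gives a barrier of 12.0 kcal/mol at ωB97M-V/def2-TZVP//B3LYP-D3(BJ)/def2-SVP in the gas phase, in electronic energy, above the complex of the two partners. And where does the step end? Next comes a reaction energy of -69.1 kcal/mol at ωB97M-V/def2-TZVP//B3LYP-D3(BJ)/def2-SVP in the gas phase, in electronic energy, between the minima at the two ends of the path.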